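Question: which bonds have to be made and broken in `Fc1ccc(/[CH:4]=[S+:3]/[O-:2])cc1.CS[CH:9]=[CH2:8]>>CS[C@H:9]1[O:2][S:3][C@@H:4](c2ccc(F)cc2)[CH2:8]1`, and how high is the barrier of this step in the calculation?

The step drawn here, read from left to right, is a 1,3-dipolar cycloaddition of a sulfine (a thiocarbonyl oxide) to an alkene.

Two bonds have to be made, C4-C8 and O2-C9, and neither exists in the reactants. The drawings show no bond that is lost entirely. Two drawn double bonds give way instead: C4-S3 drops to a single bond, and C8-C9 drops to a single bond. O2-S3 is drawn as a single bond on both sides of the arrow.

The sulfine supplies the three-atom unit O2, S3, C4. S3 bears a formal positive charge and O2 a formal negative charge, and O2 is terminal, attached to S3 alone. C4 bears one hydrogen and a phenyl ring with a fluorine para to C4. The alkene is methyl vinyl sulfide. Its C9 bears one hydrogen and a methylthio group, and its C8 is a methylene end with two hydrogens. The carbon end of the sulfine thus meets the methylene end of the alkene, and the oxygen end meets the carbon that holds the methylthio group.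

The new ring has five atoms, O2, S3, C4, C8 and C9, and the formal charges on S3 and O2 are gone. C4 and C9 are now stereocentres, each with its configuration drawn, and C8 is the ring methylene between them. The saddle point of this step is an endo one, with the reacting atoms in a ring of five.

Geometries from B3LYP-D3(BJ)/def2-SVP; on them electronic energies in the gas phase, barriers from the complex of the two partners. A complex of the two molecules lies 12.0 kcal/mol below them at B3LYP-D3(BJ)/def2-SVP, and the saddle point 0.9 kcal/mol below them: counted from the separated molecules the barrier would be negative, so the barriers here count from the complex. The depth of the complex is no sharp number here: in a double-zeta basis close partners borrow each other's basis functions, and that lowers both the complex and the transition state by a few kcal/mol against the separated molecules. 11.1 kcal/mol at B3LYP-D3(BJ)/def2-SVP, 15.4 kcal/mol at B3LYP-D3(BJ)/def2-TZVP: this step's barrier moves by +4.3 kcal/mol between the two. Of its class 450 steps are computed alike: for them that move has a median of +5.7 kcal/mol, and eight of ten lie between +4.5 kcal/mol and +6.9 kcal/mol: this step lies under the lower end of that span. A next step of this class computed alike: its barrier at B3LYP-D3(BJ)/def2-SVP plus the class's median, give or take 1.2 kcal/mol, is what to expect at B3LYP-D3(BJ)/def2-TZVP: it held in eight of ten or more of these steps. For this step the sum is 16.8 kcal/mol and the barrier at B3LYP-D3(BJ)/def2-TZVP 15.4 kcal/mol: 1.4 kcal/mol apart, outside the allowance; without the median added the miss is 4.3 kcal/mol; this step is itself among the 450 steps counted.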